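`C[C:6](C)([S@@+:3](c1ccc(Cl)cc1)[CH2-:9])[CH3:5]`

Start with what you can read off the drawing, at the sulfur atom S3. What does it carry? Three different carbon groups: a para-chlorophenyl ring, the methylene carbon C9 and the quaternary carbon C6 of a tert-butyl group. Here is the reaction as drawn: `C[C:6](C)([S@@+:3](c1ccc(Cl)cc1)[CH2-:9])[CH3:5]>>Clc1ccc([S:3][CH3:9])cc1.C[C:6](C)=[CH2:5]`. As drawn, from left to right, this step is an alpha',beta elimination of a free sulfonium ylide over five centres, the ylide carbon taking the beta hydrogen, giving an alkene and a sulfide.

What do the formal charges look like? S3 bears a plus and C9, which carries two hydrogens of its own beside the one it receives, bears a minus, and these two atoms are bonded to each other. S3 is also drawn with a defined configuration. What sits on C6? Beside S3 it holds three methyl carbons: two stand unlabelled, and the third is C5, which bears H5 and two further hydrogens. Read along the chain of atoms and you have the five centres: C9, S3, C6, C5 and H5.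

Which bonds change? H5-C5 breaks and H5-C9 forms, C6-S3 breaks, and C5-C6 rises to a double bond. What is new in the products? C9 is now a methyl carbon on a neutral sulfur, and the alkene has a methylene end at C5 and two methyl groups at C6.

The class here is one where one molecule passes through the saddle point; the barriers stand above the reactant at its lowest located minimum, and B3LYP-D3(BJ)/def2-SVP supplied energies, geometries and harmonic frequencies, for an ideal gas at 298.15 K and 1 atm. To the electronic barrier are added the changes in zero-point energy and thermal enthalpy and the entropy term, which is minus the temperature times the change in entropy. This step's barrier goes from 9.4 kcal/mol in electronic energy to 7.4 kcal/mol in free energy: by -2.0 kcal/mol. Among 62 steps of this class the correction runs from -2.4 kcal/mol to -1.3 kcal/mol in four cases of five, with -1.9 kcal/mol as its median; the step told here lies inside that range. Taking 1.9 kcal/mol off the electronic barrier of each of these steps gave the one in free energy to within 0.6 kcal/mol in at least four cases in five: the margin to keep. Applied here the rule yields 7.5 kcal/mol, the calculation 7.4 kcal/mol; that leaves 0.1 kcal/mol, which is inside the margin. B3LYP-D3(BJ)/def2-SVP puts this step's electronic barrier too low: on the same geometries ωB97M-V/def2-TZVP gives 19.1 kcal/mol.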